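Which way is the barrier of this step corrected, and what margin do I keep on a further step like it?

Start with the groups on the reacting atoms, as drawn in `C[C:3](C)=[CH2:9].N[CH:4]=[O:7]>>C[C:3]1(C)[O:7][CH:4](N)[CH2:9]1`.

In this step a carbon-carbon bond forms, a carbon-oxygen bond forms, a carbon-carbon double bond becomes a single bond and a carbon-oxygen double bond becomes a single bond; the steps of its class, steps that start from two molecules, taken from a public data set and computed anew, all share this pattern of bonds between the same elements.

The sorting looks at the changing bonds and at which of them share an atom, at nothing beyond in the molecules; the members hold up to 10 non-hydrogen atoms.

One molecule is isobutene: C3 bears two methyl groups and a double bond to C9, a methylene end with two hydrogens. The other is formamide: C4 bears an amino group, one hydrogen and a double bond to O7. The two ends of the double bond in isobutene differ: C3 holds no hydrogen, C9 holds two. The new bond C9-C4 forms between the methylene end and the carbon of formamide. The new bond C3-O7 forms between the carbon with the methyl groups and the oxygen. C3-C9 drops to a single bond, and C4-O7 drops to a single bond. At the saddle point the reacting atoms form a ring of four atoms. The product is an oxetane, in which O7 is an ether oxygen between C3 and C4; C3 is a quaternary carbon with two methyl groups, C4 bears the amino group and one hydrogen, and C9 is a ring methylene between C3 and C4.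

In this class two molecules meet at the saddle point; its barriers here are measured from the separated molecules, at B3LYP-D3(BJ)/def2-SVP, gas phase, on that level's own geometries and harmonic frequencies. No vibration is ever at rest; what all of them keep at absolute zero is the zero-point energy, and its change enters the barrier. This step's barrier is 51.5 kcal/mol in electronic energy and 52.4 kcal/mol with zero-point energy: a correction of +0.9 kcal/mol. Four in five of 181 counted steps of the class show a correction from +0.1 kcal/mol to +2.0 kcal/mol, median +1.0 kcal/mol; this step's correction lies inside that range. The rule to carry over: electronic barrier plus 1.0 kcal/mol gives the barrier with zero-point energy, within 1.0 kcal/mol for at least four in five counted steps. Applied here the rule yields 52.5 kcal/mol, the calculation 52.4 kcal/mol; that leaves 0.1 kcal/mol, which is inside the margin.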